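A: One group is exchanged between `C[C:5]1=[CH:4][C@@H:9](F)[O:7]1` and `C[C:5]1=[CH:4][C@H:9](C(C)(C)C)[O:7]1`. The fluoro member has a fluorine on C9, and the tert-butyl member has a tert-butyl group on that same carbon.

B: What stays the same?

A: Everything else. Both molecules hold a four-membered ring of three carbons and one oxygen, with a methyl group on the ring.

B: And where does the changed group sit relative to the reacting atoms?

A: Directly on one of them. The step is a ring opening, `C[C:5]1=[CH:4][C@@H:9](F)[O:7]1>>C[C:5](/[CH:4]=[CH:9]\F)=[O:7]`. O7-C9 breaks. C4-C9 rises to a double bond, and O7-C5 rises to a double bond. C5-C4 drops to a single bond. C9 carries one hydrogen, the group, C4 and O7.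

B: The group stands on an atom of the breaking bond, then. That leaves three open questions. How high is each barrier? How long is O7-C9 at each transition state? What charge sits on the two ends of that bond?

A: Start with the energy. For the barrier, energies are given in electronic energy at ωB97M-V/def2-TZVP//B3LYP-D3(BJ)/def2-SVP in the gas phase, unless something else is named, and a barrier is counted from the reactant at its lowest located minimum. In the calculation, going from the fluoro member to the tert-butyl member lowers the barrier in electronic energy above the reactant at its lowest located minimum at ωB97M-V/def2-TZVP//B3LYP-D3(BJ)/def2-SVP in the gas phase by 2.5 kcal/mol, from 34.0 kcal/mol to 31.5 kcal/mol.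

B: Now the two transition states. The bond to ask about is the one that breaks at the substituted carbon. Where does it stand in each?

A: For what comes next, charges are IAO charges and bond orders are Wiberg bond orders in the IAO basis, at B3LYP-D3(BJ)/def2-SVP. On the breaking bond, O7-C9 at the transition state of the fluoro member, 2.05 Å, and that bond at the transition state of the tert-butyl member, 2.05 Å, are about the same. Along the path, the transition state is central in both members.

B: And the carbon that bears the group? Does its charge change with the group?

A: At that atom, the charge on C9 at the transition state of the tert-butyl member, 0.12 e, is more negative than that at the transition state of the fluoro member, 0.37 e.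

B: What about the oxygen at the other end of the breaking bond?

A: The fluoro member has O7 with a charge of -0.45 e at the transition state of the fluoro member. The tert-butyl member has O7 with a charge of -0.47 e at the transition state of the tert-butyl member.

B: Where does the step end? The ring is gone in `CC(=O)/C=C\F` and `CC(=O)/C=C\C(C)(C)C`, and each product is an open chain with a carbonyl group.

A: For the whole step, the reaction energy in electronic energy between the separate, relaxed molecules of the two sides at ωB97M-V/def2-TZVP//B3LYP-D3(BJ)/def2-SVP in the gas phase for the fluoro member, -19.4 kcal/mol, is lower than that for the tert-butyl member, -17.3 kcal/mol.

B: One last look: what do the barriers come to with the method that optimised the structures?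

A: The barrier in electronic energy above the reactant at its lowest located minimum at B3LYP-D3(BJ)/def2-SVP in the gas phase for the fluoro member, 30.7 kcal/mol, is higher than that for the tert-butyl member, 28.5 kcal/mol.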